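`COC(=O)C[C:4](=[CH2:1])[CH2:3][S@@:7](C)=[O:8]>>COC(=O)C[C:4]([CH2:1][O:8][S:7]C)=[CH2:3]`

`CCOC(=O)[C:4](=[CH2:1])[CH2:3][S@:7](C)=[O:8]>>CCOC(=O)[C:4]([CH2:1][O:8][S:7]C)=[CH2:3]`

The pair shown is made of two reactions of a single class: each time, from left to right as drawn, a [2,3]-sigmatropic rearrangement of an allylic sulfoxide or selenoxide (the Mislow-Evans type).

Both reactions share one set of reacting atoms. On each left-hand side stands a single molecule with the carbons C1, C4 and C3 in a chain: C1 is a terminal methylene, double-bonded to C4, and C3 is joined to S7, which bears a methyl group and the oxygen O8. On each right-hand side stands a single molecule, an isomer of the left-hand one, in which C3 is the terminal methylene and C1 carries O8, with S7 and its methyl group bound to that oxygen. The new bond is C1-O8, and C3-S7 is lost. C1-C4 drops to a single bond, C4-C3 rises to a double bond, and S7-O8 drops to a single bond.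

The one group changed is the substituent on C4. In the (methoxycarbonyl)methyl member it is a methylene carbon carrying a methyl ester; in the ethoxycarbonyl member it is an ethyl ester joined through its carbonyl carbon. On both sides of each reaction the group stands on C4, an atom whose bonds to C1 and C3 change, and next to C1 and C3, the carbons of the bonds that form and break.

Neither the kind of energy nor the medium changes: each number is an electronic reaction energy in the gas phase; two reaction energies within 1.0 kcal/mol of each other are too close to call; otherwise the more negative one is named as the lower; the structures of reactants and products were optimised once, at B3LYP-D3(BJ)/def2-SVP, and both levels use them; one definition serves both members: right-hand side less left-hand side, taken between the reactant and the product, each at its lowest located minimum.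

The reaction energies at M06-2X/def2-TZVP are -0.3 kcal/mol (the (methoxycarbonyl)methyl member) and 1.6 kcal/mol (the ethoxycarbonyl member); the two differ by 1.9 kcal/mol, with the (methoxycarbonyl)methyl member the lower.

At ωB97M-V/def2-TZVP, 2.1 kcal/mol is computed as the reaction energy of the (methoxycarbonyl)methyl member, 3.2 kcal/mol as that of the ethoxycarbonyl member; the (methoxycarbonyl)methyl member's reaction energy is the lower of the two, by 1.1 kcal/mol.

The difference, the ethoxycarbonyl member's reaction energy less the (methoxycarbonyl)methyl member's, is itself a reaction energy: that of a formal exchange, the ethoxycarbonyl member's reaction run forwards and the (methoxycarbonyl)methyl member's run backwards.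

From M06-2X/def2-TZVP to ωB97M-V/def2-TZVP, +2.4 kcal/mol is the shift of the (methoxycarbonyl)methyl member's reaction energy and +1.6 kcal/mol that of the ethoxycarbonyl member's; with its sign, the difference is +1.9 kcal/mol before and +1.1 kcal/mol after the change, 0.8 kcal/mol apart.

From 130 reactions of this class 155 pairs were formed and counted: one reaction energy shifts by 1.7 kcal/mol and a pair's difference by 0.3 kcal/mol (median sizes); in eight pairs out of ten the difference changes by 0.5 kcal/mol at most; a lower member can be named at M06-2X/def2-TZVP in 96 pairs: at ωB97M-V/def2-TZVP the same member is lower in 83, the other in none, and the call is too close in 13; the pairs counted for the class include this pair.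

Given a further pair from this class, estimate the difference at ωB97M-V/def2-TZVP by the one at M06-2X/def2-TZVP; eight times out of ten the two lie within 0.5 kcal/mol; the ranking is kept in 83 of 96 ranked pairs; single reaction energies are shifted at least twice as much, 1.7 kcal/mol against 0.3 kcal/mol in the median; what is measured is the change of level, not the error of either level.

Held against that rule, this pair's difference changes by 0.8 kcal/mol, outside the rule's 0.5 kcal/mol; at M06-2X/def2-TZVP as at ωB97M-V/def2-TZVP, the lower reaction energy belongs to the (methoxycarbonyl)methyl member.

How often such an estimate holds was counted on some computed cases of the class; for further cases it may hold less often.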